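In `CC(=O)[C:5]#[N+:4][O-:8].C[C:2](C(F)(F)F)=[O:6]>>CC(=O)[C:5]1=[N:4][O:8][C@@:2](C)(C(F)(F)F)[O:6]1`, two bonds have to be made, C5-O6 and O8-C2, and none is drawn as broken outright. O6 stays bonded to C2, and O6-C2 drops to a single bond. C5-N4 is drawn triple on the left and double on the right. N4 stands between C5 and O8, and on the left it carries a formal positive charge while O8 carries a formal negative one; on the right neither atom bears a formal charge. The new ring runs through C5, N4, O8, C2 and O6, five atoms in all. The acetyl group stays on C5, and C2 holds both the methyl group and the trifluoromethyl group.

As drawn, from left to right, this step is a 1,3-dipolar cycloaddition of a nitrile oxide to a carbonyl group.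

One saddle point connects these two ends, yet the word barrier alone leaves open what is being quoted. Which kind of energy is meant, counted from where, and at which level? How high is the climb once those choices are fixed, and how far does the figure move when the same structures are evaluated at other levels?

The discussion needs a convention: unless something else is named, an energy here is an electronic energy at ωB97M-V/def2-TZVP on geometries from B3LYP-D3(BJ)/def2-SVP in the gas phase, and a barrier is counted from the separated molecules. Under that convention the calculation assigns the step an 8.8 kcal/mol barrier in electronic energy above the separated molecules at ωB97M-V/def2-TZVP//B3LYP-D3(BJ)/def2-SVP in the gas phase.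

That figure belongs to one level. The structures can be kept while the level of the energy evaluation changes, and this yields a row of values for one saddle point. For the same structures, the barrier in electronic energy above the separated molecules in the gas phase, always with the saddle point and the minima on both sides as optimised at B3LYP-D3(BJ)/def2-SVP, comes to 6.2 kcal/mol at B3LYP-D3(BJ)/def2-SVP, 10.4 kcal/mol at M06-2X/6-311+G(d,p), 6.7 kcal/mol at PBE0-D3(BJ)/def2-SVP, 12.0 kcal/mol at ωB97X-D/6-311+G(d,p) and 8.8 kcal/mol at ωB97M-V/def2-TZVP. The natural reference for this row is the level that produced the geometries. Taking the entries in turn, set against B3LYP-D3(BJ)/def2-SVP, M06-2X/6-311+G(d,p)//B3LYP-D3(BJ)/def2-SVP raises the barrier, counted from the separated molecules, by 4.2 kcal/mol, both in electronic energy in the gas phase. The comparison continues in the same form: set against B3LYP-D3(BJ)/def2-SVP, PBE0-D3(BJ)/def2-SVP//B3LYP-D3(BJ)/def2-SVP moves the barrier, counted from the separated molecules, by 0.5 kcal/mol, which counts as about the same, both in electronic energy in the gas phase. For the remaining entry, set against B3LYP-D3(BJ)/def2-SVP, ωB97X-D/6-311+G(d,p)//B3LYP-D3(BJ)/def2-SVP raises the barrier, counted from the separated molecules, by 5.8 kcal/mol, both in electronic energy in the gas phase.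

What remains is where the step leads.

The step has a -32.6 kcal/mol reaction energy in electronic energy between the minima at the two ends of the path at ωB97M-V/def2-TZVP//B3LYP-D3(BJ)/def2-SVP in the gas phase. The path shows a -23.2 kcal/mol reaction energy in electronic energy between the minima at the two ends of the path at B3LYP-D3(BJ)/def2-SVP in the gas phase.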